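`[BH3-:8][NH3+:3].C/[CH:5]=[N:6]/C`

What does the exchange of one group on C5 do to the transfer of two hydrogens from `[BH3-:8][NH3+:3]` to an imine?

The single change sits on C5: the methyl group of `C/[CH:5]=[N:6]/C` gives way to the dioxolanyl group in `C/[N:6]=[CH:5]/C1OCCO1`, and the methyl group on N6 stays in both. In both members H8 passes from B8 to C5 and H3 passes from N3 to N6, so H8-C5 and H3-N6 form, B8-H8 and H3-N3 break, and C5-N6 drops to a single bond. The varied group stands on an atom that gains a bond, and N6 is next to that atom. Does the barrier move, and in which direction? Which of the four bonds differ at the transition state, and do those at N3 and B8 differ too?

The energies need a convention: barriers are counted from the separated molecules; unless something else is named they are given in electronic energy, in the gas phase, at ωB97M-V/def2-TZVP//B3LYP-D3(BJ)/def2-SVP. Going from the methyl member to the 1,3-dioxolan-2-yl member lowers the barrier in electronic energy above the separated molecules at ωB97M-V/def2-TZVP//B3LYP-D3(BJ)/def2-SVP in the gas phase by 3.0 kcal/mol, from 12.7 kcal/mol to 9.7 kcal/mol.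

Now the transition states, one bond at a time; here the bond orders are of Wiberg's kind, in the IAO basis, at B3LYP-D3(BJ)/def2-SVP. The group sits on C5. The inquiry opens with the new bond at that atom: how long is it? H8-C5 at the transition state of the methyl member, 1.61 Å, is longer than that bond at the transition state of the 1,3-dioxolan-2-yl member, 1.49 Å. The partner in the same hydrogen transfer is B8-H8, the bond that breaks at boron. In the calculation, B8-H8 at the transition state of the methyl member, 1.33 Å, is shorter than that bond at the transition state of the 1,3-dioxolan-2-yl member, 1.37 Å. At the transition state of the methyl member, B8-H8 and H8-C5 are about equally far along, and B8-H8 and H8-C5 are about equally far along at the transition state of the 1,3-dioxolan-2-yl member.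

The other hydrogen, H3, moves between the two nitrogens. N6 is next to the changed carbon, and its new bond comes up now. H3-N6 at the transition state of the methyl member, 1.30 Å, is shorter than that bond at the transition state of the 1,3-dioxolan-2-yl member, 1.37 Å. For the bond that breaks at N3, H3-N3 at the transition state of the 1,3-dioxolan-2-yl member, 1.23 Å, is shorter than that bond at the transition state of the methyl member, 1.28 Å. At the transition state of the methyl member, H3-N3 and H3-N6 are about equally far along, and at the transition state of the 1,3-dioxolan-2-yl member, H3-N3 and H3-N6 are about equally far along.

How far have the four bonds come overall, and how evenly? The mean share of their change in bond order that the four forming and breaking bonds have made at the transition state of the methyl member, 36%, and that at the transition state of the 1,3-dioxolan-2-yl member, 39%, are about the same. As for evenness, the synchronicity at the transition state of the 1,3-dioxolan-2-yl member, 0.97, is larger than that at the transition state of the methyl member, 0.91. On the position along the path, the transition state is early in both members.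

Where does the step end? Both members give `BN` and an amine, `CCNC` or `CNCC1OCCO1`. Here the reaction energy in electronic energy between the separate, relaxed molecules of the two sides at ωB97M-V/def2-TZVP//B3LYP-D3(BJ)/def2-SVP in the gas phase for the 1,3-dioxolan-2-yl member, -30.8 kcal/mol, is lower than that for the methyl member, -26.8 kcal/mol.

What of the H3-N6 distance at the transition state beside the barrier?

In this pair the lower barrier in electronic energy above the separated molecules at ωB97M-V/def2-TZVP//B3LYP-D3(BJ)/def2-SVP in the gas phase goes with the longer H3-N6 distance at the transition state.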